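Here is a step, `C[S:7]C(F)(F)F.O=[N+]([O-])c1cccc([C:1](=[O:4])[O:9][OH:5])c1>>C[S@@:7](C(F)(F)F)=[O:5].O=[N+]([O-])c1cccc([C:1]([OH:4])=[O:9])c1`: how close can one get to its barrier and its transition state from the structures alone?

The forecaster's first thought was that the sulfur S7 should attack O5, and that O5-O9 should stretch as H5 moved across to O4. Next the forecaster reasoned that the trifluoromethyl group on S7 would pull density out of the sulfur lone pairs and make the sulfur a poor nucleophile. It thought that this should push the barrier up. It reasoned that the nitro group on the ring would make the peracid a better oxidant, and that this would pay back part of the cost. The forecaster concluded that the barrier should come out of the balance between the two. The forecaster argued that a weak sulfur should shift the transition state toward the product side, and that O5-O9 would have to stretch before bonding to sulfur paid back. The forecaster assumed that the proton would lag the heavy atoms, and that H5 would stay largely on O5 with O4 still some distance off. It concluded that a stretched O5-O9 and an unmoved proton should balance, and that the transition state would be central.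

Now let us put the calculation next to that, one item at a time, and begin with the drawing itself.

As drawn, from left to right, this step is an oxidation of a sulfide or thiophene at sulfur by a peracid.

Partner A is `C[S:7]C(F)(F)F`, which bears S7, and partner B is `[O:4]=[C:1]([O:9][OH:5])c1cccc([N+](=O)[O-])c1`, which bears C1, H5, O4, O5 and O9. In partner A, S7 carries a methyl group and a trifluoromethyl group. In partner B, C1 bears a double bond to O4 and a single bond to O9, O9 is joined to O5, and O5 carries H5; the ring also bears a nitro group. From the two sides of the drawing one reads that S7-O5 forms, O5-O9 breaks, O5-H5 breaks and H5-O4 forms. O9-C1 rises to a double bond, and C1-O4 drops to a single bond.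

What do the frontier orbitals offer? Partner A brings the HOMO of partner A at -7.1 eV at B3LYP-D3(BJ)/def2-SVP, and partner B brings the LUMO of partner B at -3.0 eV at B3LYP-D3(BJ)/def2-SVP. The opposite pairing involves the HOMO of partner B at -8.0 eV at B3LYP-D3(BJ)/def2-SVP and the LUMO of partner A at 0.3 eV at B3LYP-D3(BJ)/def2-SVP. The gap from the HOMO of partner B to the LUMO of partner A at B3LYP-D3(BJ)/def2-SVP, 8.3 eV, is larger than the gap from the HOMO of partner A to the LUMO of partner B at B3LYP-D3(BJ)/def2-SVP, 4.1 eV.

Now the saddle point itself, which the calculation locates with a single imaginary frequency of 358i cm-1. Take the peroxide bond. It starts from O5-O9 measuring 1.42 Å at the reactant end of the path, and the optimised saddle point has O5-O9 measuring 1.87 Å at the transition state. The forecast of 1.92 Å for O5-O9 was 0.05 Å too long, which counts as a hit.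

Turn to the hydrogen, the atom that has to cross between two oxygens. On the receiving side the calculation has H5-O4 measuring 1.61 Å. The forecast of 1.62 Å for H5-O4 was 0.01 Å too long, which counts as a hit. The bond that the hydrogen leaves starts from O5-H5 measuring 0.99 Å at the reactant end of the path and stands at the saddle point with O5-H5 measuring 1.02 Å at the transition state. Sulfur and oxygen meet in S7-O5 measuring 2.06 Å, and that bond ends as S7-O5 measuring 1.52 Å at the product end of the path.

How high is the climb to this structure? Energies are given in electronic energy at ωB97M-V/def2-TZVP//B3LYP-D3(BJ)/def2-SVP in the gas phase, unless something else is named, and a barrier is counted from the separated molecules. On the geometries optimised at B3LYP-D3(BJ)/def2-SVP, the saddle point's and those of the minima on both sides, the barrier in electronic energy above the separated molecules in the gas phase comes to 9.9 kcal/mol at B3LYP-D3(BJ)/def2-SVP, 12.7 kcal/mol at B3LYP/6-31G(d), 13.1 kcal/mol at PBE0-D3(BJ)/def2-TZVP, 20.1 kcal/mol at ωB97X-D/def2-SVP and 19.9 kcal/mol at ωB97M-V/def2-TZVP. The blind forecast of 19.0 kcal/mol for the barrier in electronic energy above the separated molecules at ωB97M-V/def2-TZVP//B3LYP-D3(BJ)/def2-SVP in the gas phase was 0.9 kcal/mol too low, which counts as a hit. The step as a whole carries a reaction energy of -39.1 kcal/mol in electronic energy between the separate, relaxed molecules of the two sides at ωB97M-V/def2-TZVP//B3LYP-D3(BJ)/def2-SVP in the gas phase.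

What remains is the look of the saddle point, and for that we need a measure of how far each bond has come. By bond order is meant the Wiberg bond order in the IAO basis, by charge the IAO charge, at B3LYP-D3(BJ)/def2-SVP. The two bonds between heavy atoms show an S7-O5 bond order of 0.50 at the transition state and an O5-O9 bond order of 0.46. The two bonds at the hydrogen show an O5-H5 bond order of 0.70 and an H5-O4 bond order of 0.16.

Now the charges, one atom at a time. The sulfur has a charge of 0.12 e on S7 at the reactant end of the path and a charge of 0.46 e on S7 at the transition state. The oxygen O9 has a charge of -0.15 e on O9 at the reactant end of the path and a charge of -0.36 e on O9 at the transition state.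

Then the motion across the saddle point. Of the stretching of the four forming and breaking bonds in the imaginary mode, S7-O5 makes up 49%, and of the stretching of the four forming and breaking bonds in the imaginary mode, O5-O9 makes up 46%.

Finally the progress of each bond. S7-O5 has made 42% of its change in bond order at the transition state, and O5-O9 has made 53% of its change in bond order. O5-H5 has made 11% of its change in bond order, and H5-O4 has made 16% of its change in bond order. On average the four forming and breaking bonds stand at 31% of their change in bond order. As for where the saddle point lies along the path, the blind forecast that the transition state would be central does not hold: the saddle point is early.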